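What can anyone know of this step with no calculation at hand? The forecaster saw two structures, the list of bonds that change, the level and the medium. It saw no energy, no length and no charge. Partner A is `C#[C:9][CH2:5][OH:3]`, which bears O3, C5, H3 and C9, and partner B is `[H]/[N:4]=[CH:6]/C=C`, which bears N4 and C6. The drawing shows what is joined to what. In partner A, C9 is the inner carbon of the alkyne and is joined to C5, C5 carries O3, and O3 carries H3. In partner B, N4 is double-bonded to C6, and C6 carries the vinyl group. Two bonds form, C9-C6 and H3-N4, and two break, C5-C9 and O3-H3. C5-O3 rises to a double bond and C6-N4 drops to a single bond. The reacting atoms run O3, H3, N4, C6, C9, C5 and back to O3, a ring of six atoms. So the alkyne unit moves from C5 to C6, and H3 moves from O3 to N4.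

What could be reasoned from that much? The forecaster reasoned that breaking a carbon-carbon single bond in a neutral, uncatalysed step would be the hard part. It thought the barrier would be set by that cost. The forecaster pictured a transition state reached only once C5-C9 had stretched considerably and C9-C6 was partly made. The proton transfer was thought to be the easy part. H3 should sit between O3 and N4 at that point. The forecaster concluded that the transition state would lie near the middle of the path. It guessed one length for C9-C6 there and one for O3-H3.

Each of those claims needs its own number. How high is the barrier? An energy needs its terms fixed, and here energies are given in electronic energy at M06-2X/def2-TZVP//B3LYP-D3(BJ)/def2-SVP in the gas phase, unless something else is named, and a barrier is counted from the complex of the two partners. Does the answer hang on the method? Keeping the structures of the saddle point and of the minima on both sides as B3LYP-D3(BJ)/def2-SVP gave them, the barrier in electronic energy above the complex of the two partners in the gas phase is 46.1 kcal/mol at B3LYP-D3(BJ)/def2-SVP, 51.8 kcal/mol at ωB97M-V/def2-TZVP and 50.7 kcal/mol at M06-2X/def2-TZVP. The blind forecast of 39.0 kcal/mol for the barrier in electronic energy above the complex of the two partners at M06-2X/def2-TZVP//B3LYP-D3(BJ)/def2-SVP in the gas phase lies 11.7 kcal/mol under the calculated value.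

What is the balance between the two ends of the path? The calculation arrives at a 4.2 kcal/mol reaction energy in electronic energy between the minima at the two ends of the path at M06-2X/def2-TZVP//B3LYP-D3(BJ)/def2-SVP in the gas phase. Is there one saddle point on the way, or several? The path runs in one stage, and the saddle point has a single imaginary frequency of 593i cm-1.

Now the ring itself, one bond at a time. What length does the new carbon-carbon bond have at the top of the climb? Against C9-C6 measuring 1.48 Å at the product end of the path, the optimised structure has C9-C6 measuring 1.92 Å at the transition state. The forecast of 2.20 Å for C9-C6 is 0.28 Å longer than the calculated value.

The old bond to the hydrogen needs the same test. Starting from O3-H3 measuring 0.99 Å at the reactant end of the path, the path reaches O3-H3 measuring 1.48 Å at the transition state. The forecast of 1.20 Å for O3-H3 is 0.28 Å shorter than the calculated value.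

That leaves two bonds of the ring to look at. The saddle point has H3-N4 measuring 1.08 Å and C5-C9 measuring 1.72 Å. The ends of the path have H3-N4 measuring 1.02 Å at the product end of the path and C5-C9 measuring 1.47 Å at the reactant end of the path.

Which of these bonds carry the motion across the saddle? C9-C6 makes up 38% of the stretching of the four forming and breaking bonds in the imaginary mode, and O3-H3 makes up 37% of the stretching of the four forming and breaking bonds in the imaginary mode. C5-C9 makes up 18% of the stretching of the four forming and breaking bonds in the imaginary mode, and H3-N4 makes up 7% of the stretching of the four forming and breaking bonds in the imaginary mode.

Lengths of different bonds are hard to set side by side, so a common measure has to come in. For what comes next, charges are IAO charges and bond orders are Wiberg bond orders in the IAO basis, at B3LYP-D3(BJ)/def2-SVP. Which way can electrons go between the two molecules? The gap from the HOMO of partner B to the LUMO of partner A at B3LYP-D3(BJ)/def2-SVP, 7.6 eV, is larger than the gap from the HOMO of partner A to the LUMO of partner B at B3LYP-D3(BJ)/def2-SVP, 6.0 eV. Which way have they gone at the saddle point? Partner B has given up 0.11 e of charge at the transition state, and partner A has taken up 0.11 e of charge at the transition state.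

What remains to be known is how far each bond has come. The two bonds to C9 stand like this: C9-C6 stands at 48% of its change in bond order at the transition state, and C5-C9 stands at 33% of its change in bond order. The two bonds to H3 stand like this: H3-N4 stands at 75% of its change in bond order, and O3-H3 stands at 77% of its change in bond order. At the transition state, O3-H3 is further along than C5-C9, and at the transition state, C5-C9 is less advanced than H3-N4. The four forming and breaking bonds have made 58% of their change in bond order on average at the transition state. As for the position of the saddle point on the path, the blind forecast that the transition state would be central holds: this is a central transition state.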